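I start with what is drawn. `CC(C)(C)OC(=O)[CH:7]=[N+:2]=[N-:4]` is the diazo molecule. C7 carries one hydrogen and the tert-butyl ester group, and it is bonded to N2, which is bonded to the terminal N4. N2 bears the formal positive charge and N4 the formal negative one. `FC(F)C[C:5]#[CH:8]` is the alkyne. C8 is its terminal carbon and holds one hydrogen. C5 is its inner carbon and holds the difluoroethyl group.

There is a fork here. Each reacting end of the diazo molecule has to find one end of the triple bond, and there are two ways to pair them. I write one of them out in full: `CC(C)(C)OC(=O)[CH:7]=[N+:2]=[N-:4].FC(F)C[C:5]#[CH:8]>>CC(C)(C)OC(=O)[C@H:7]1[N:2]=[N:4][C:5](CC(F)F)=[CH:8]1`. On the path named substituted carbon at nitrogen, C7-C8 forms and N4-C5 forms. The product is `CC(C)(C)OC(=O)[C@@H:7]1[CH:8]=[C:5](CC(F)F)[N:4]=[N:2]1`. The difluoroethyl group then sits on the ring carbon bonded to nitrogen. On the path named substituted carbon at carbon, C7-C5 forms and N4-C8 forms. The product is `CC(C)(C)OC(=O)[C@H:7]1[N:2]=[N:4][CH:8]=[C:5]1CC(F)F`. The ester group and the difluoroethyl group now stand on neighbouring ring carbons. Both products hold a ring of five atoms. In both, C7-N2 drops to a single bond and C5-C8 drops from a triple to a double bond. Both transition states are s-trans at the ester group.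

What should the structures alone say? The forecaster reasoned that C7 would be the nucleophilic end of the diazo molecule and N4 the electrophilic end. It reasoned that C8 would be the more exposed alkyne carbon and the one that best accepts attack from C7. The forecaster thought that the difluoroethyl group would pull only inductively and would leave that preference in place. The forecaster argued that the first pairing would keep the two substituents apart. The forecaster reasoned that the second pairing would push the ester group towards the alkyl chain. The forecaster expected that the substituted carbon at nitrogen path would have the lower barrier. The forecaster judged that the gap between the two barriers would be clear.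

Time for energies. Unless something else is named, barriers are counted from the separated molecules and given in electronic energy, in the gas phase, at ωB97M-V/def2-TZVP//B3LYP-D3(BJ)/def2-SVP. The blind forecast that the substituted carbon at nitrogen path would have the lower barrier holds: the barrier in electronic energy above the separated molecules at ωB97M-V/def2-TZVP//B3LYP-D3(BJ)/def2-SVP in the gas phase on the substituted carbon at carbon path, 18.4 kcal/mol, is higher than that on the substituted carbon at nitrogen path, 17.3 kcal/mol. Now the size of the gap. The blind forecast of 2.0 kcal/mol for the gap by which the substituted carbon at nitrogen path would lie below the other, both barriers taken in electronic energy above the separated molecules at ωB97M-V/def2-TZVP//B3LYP-D3(BJ)/def2-SVP in the gas phase, came out 0.9 kcal/mol too large, which counts as a hit.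

I walk each path to its saddle point. Two bonds are forming at each one. I find lengths of 2.19 Å for C7-C8 and 2.29 Å for N4-C5 at the transition state of the substituted carbon at nitrogen path. On the other path I find lengths of 2.24 Å for C7-C5 and 2.21 Å for N4-C8 at the transition state of the substituted carbon at carbon path. I want charges as well, and charges are IAO charges and bond orders are Wiberg bond orders in the IAO basis, at B3LYP-D3(BJ)/def2-SVP. The transition state is early in both paths.

Now I set the two paths against each other. The barrier in electronic energy above the separated molecules at ωB97M-V/def2-TZVP//B3LYP-D3(BJ)/def2-SVP in the gas phase of the substituted carbon at carbon path lies 1.1 kcal/mol above that of the substituted carbon at nitrogen path. The substituted carbon at nitrogen path is favoured over the substituted carbon at carbon path, of the paths computed.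

What differs at the saddle points? I look at the diazo carbon. The charge on C7 at the transition state of the substituted carbon at nitrogen path, -0.16 e, and that at the transition state of the substituted carbon at carbon path, -0.18 e, are about the same. The terminal nitrogen comes next. The charge on N4 at the transition state of the substituted carbon at nitrogen path, -0.09 e, is more negative than that at the transition state of the substituted carbon at carbon path, -0.05 e. Then the alkyne carbons. I note a charge of -0.22 e on C8 at the transition state of the substituted carbon at nitrogen path and a charge of -0.06 e on C5. On the other path I note a charge of -0.24 e on C8 at the transition state of the substituted carbon at carbon path and a charge of -0.05 e on C5.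

Now the products. The reaction energy in electronic energy between the separate, relaxed molecules of the two sides at ωB97M-V/def2-TZVP//B3LYP-D3(BJ)/def2-SVP in the gas phase on the substituted carbon at nitrogen path, -49.9 kcal/mol, and that on the substituted carbon at carbon path, -50.1 kcal/mol, are about the same. One more look at the barriers. The barrier in electronic energy above the separated molecules at B3LYP-D3(BJ)/def2-SVP in the gas phase on the substituted carbon at carbon path, 13.1 kcal/mol, is higher than that on the substituted carbon at nitrogen path, 11.7 kcal/mol.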